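Let us begin at the reactant end of the path, with the whole reaction written out and the reacting atoms labelled: `O=[C:9]1[CH2:1][C@:5](c2ccccn2)(C(F)(F)F)[O:6]1>>O=[C:9]=[O:6].FC(F)(F)[C:5](c1ccccn1)=[CH2:1]`. The step drawn here, read from left to right, is a loss of carbon dioxide from a beta-lactone ([2+2] cycloreversion to an alkene).

What do you have on the left? The reactant, `O=[C:9]1[CH2:1][C@:5](c2ccccn2)(C(F)(F)F)[O:6]1`, holds a four-membered ring. Walk round it with me. C9 is the carbonyl carbon, and it carries an oxygen outside the ring. C9 is joined to the methylene carbon C1, C1 to C5, C5 to the ring oxygen O6, and O6 back to C9. C5 is the stereocentre, and it bears two groups: a trifluoromethyl group and a pyridine ring, joined through the carbon next to the ring nitrogen. And on the right? Two molecules: carbon dioxide, `O=C=O`, and the alkene `C=C(c1ccccn1)C(F)(F)F`.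

Which bonds must change? Lay the two sides next to each other and you can read it off. C1-C9 breaks. C5-O6 breaks. Both are bonds of the ring, so the ring is gone on the right. What becomes of the atoms? C1 and C5 stay bonded, and with their groups they make up the alkene. C9 and O6 stay bonded, and with the carbonyl oxygen they make up carbon dioxide. C1-C5 rises to a double bond. O6-C9 rises to a double bond. The trifluoromethyl group and the pyridine ring stay on C5 throughout.

That leaves three questions for you. How high is the barrier? Where on the path does the transition state lie? And do the two breaking bonds change together, or one after the other?

We need two conventions for the answers. Barriers are counted from the minimum at the reactant end of the path; unless something else is named they are given in electronic energy, in the gas phase, at B3LYP-D3(BJ)/def2-SVP. By bond order is meant the Wiberg bond order in the IAO basis.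

Now keep your eyes on the two ring bonds that must go, C1-C9 and C5-O6. How long is each on the climb, and what bond order does each still have? In the calculation, at 50% of the stretch of the path in which the bonds change the electronic energy at B3LYP-D3(BJ)/def2-SVP in the gas phase is 36.8 kcal/mol above the minimum at the reactant end of the path, with C1-C9 at 1.67 Å (bond order 0.73), C5-O6 at 2.13 Å (0.31).

Where is the top of the climb? The transition state comes at 58% of the stretch of the path in which the bonds change, and judged by how far the bond changes have come, the transition state is central. How high is it? The computed path has a 38.6 kcal/mol barrier in electronic energy above the minimum at the reactant end of the path at B3LYP-D3(BJ)/def2-SVP in the gas phase. Beside it stands a 47.1 kcal/mol barrier in electronic energy above the minimum at the reactant end of the path at ωB97M-V/def2-TZVP//B3LYP-D3(BJ)/def2-SVP in the gas phase. Is there any stop on the way? The path has a single stage.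

Back to the two ring bonds: do they change together? Along the path C1-C9 lags behind C5-O6. How does that look bond by bond? C5-O6 is half changed at 41% of the stretch of the path in which the bonds change, and C1-C9 is half changed at 63% of that stretch. And at the saddle point itself? C5-O6 is further along than C1-C9 at the transition state.

What is left to look at? Take the two lengths once more, and the bond order still in C5-O6. Past the saddle point, at 73% of the stretch of the path in which the bonds change the electronic energy at B3LYP-D3(BJ)/def2-SVP in the gas phase is 32.3 kcal/mol above the minimum at the reactant end of the path, with C1-C9 at 1.91 Å (bond order 0.32), C5-O6 at 2.26 Å (0.04). The point at 73% of that stretch is not the path's end: its energy stands 48.5 kcal/mol above the minimum at the product end of the path. The step has a reaction energy in electronic energy between the minima at the two ends of the path at B3LYP-D3(BJ)/def2-SVP in the gas phase that comes to -16.2 kcal/mol.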